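Molecule A, `O=[N+]([O-])c1c(CS(=O)(=O)c2ccccc2)[n:8][c:6]2n1cc(Cl)[cH:3][c:10]2-[c:7]1[cH:2]ccc[c:5]1C(F)(F)[F:9]`, is read from its far end. A phenyl ring sits on a sulfonyl group, and a methylene carbon links that group to an imidazole ring fused to a pyridine ring. The imidazole ring also carries a nitro group beside the methylene, and its atom N8 bonds to the fusion carbon C6. The pyridine ring carries a chlorine atom, and one step on from C6 lies C10, whose bond C10-C7 leads out to a benzene ring.

Molecule B, `Cc1cc(-n2ccc(-c3nccs3)n2)c2n[c:16](C(F)(F)[F:18])[n:13](-[c:21]3[cH:12]cc(C(F)(F)F)c[c:19]3[C:17](F)([F:11])[F:14])[c:22]2[n:15]1`, is read the same way. A thiazole ring sits on a pyrazole ring, whose nitrogen bonds to a pyridine ring bearing a methyl group. That pyridine ring holds N15 and is fused through C22 to an imidazole ring, and N13 of the imidazole ring carries a benzene ring at C21. A further trifluoromethyl group sits on the far side of that benzene ring, away from the moving bond.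

In both drawings the moving bond ties a fused core to a benzene ring. The step, each time, is a biaryl-type turn through the plane. The two part at the core end: C10 is a carbon of a pyridine ring in molecule A, while N13 is a nitrogen of an imidazole ring in molecule B. Both energies and geometries come from OrbMol v2 (a neural network potential).

Take molecule A first, beginning with the flanking atoms. Of the four atoms beside the axis of molecule A, C3 bears a hydrogen, C6 belongs to a fused ring, C2 bears a hydrogen and C5 bears a trifluoromethyl group. In the flat form of molecule A C6 lines up with C2, and C3 with C5. At the transition state the twist about C10-C7 of molecule A comes to 1°; it is about 70° before the turn and about 65° after the turn. At the transition state, where C6 of molecule A meets C2, N8···H2 is down to 1.96 Å. At the saddle point, where C3 of molecule A meets C5, H3···F9 is down to 2.04 Å. The angle C10-C7-C5 of molecule A goes from 123° before the turn to 127° at the saddle point and to 123° after the turn. Before the turn C10-C7 of molecule A is 1.49 Å, at the transition state 1.51 Å, after the turn 1.49 Å.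

The zero is the first minimum, in gas-phase electronic energy. The turn takes a climb of 12.2 kcal/mol to the saddle point for molecule A. A single starting conformer stands behind each barrier. The end minus the start of molecule A comes to 0.7 kcal/mol, and the two count as level. The potential was built to copy ωB97M-V with def2-TZVPD.

Molecule B now follows in the same order. Of the four atoms beside the axis of molecule B, C16 bears a trifluoromethyl group, C22 belongs to a fused ring, C19 bears a trifluoromethyl group and C12 bears a hydrogen. In the flat form of molecule B C16 lines up with C12, and C22 with C19. The twist of one ring against the other of molecule B moves from about 85° through 10° at the transition state to about 85°. Where C16 of molecule B passes C12, the nearest approach is F18···H12 at 2.00 Å. Where C22 of molecule B passes C19, N15···F14 closes to 2.53 Å at the saddle. Before the turn the angle N13-C21-C19 of molecule B is 121°, at the transition state 129°, after the turn 121°. C19-C17 of molecule B turns as well on the way; the dihedral angle C21-C19-C17-F11 of molecule B measures 147° in the transition structure. The same kind of turn here demands a 29.9 kcal/mol barrier for molecule B. The end of molecule B lies at 0.0 kcal/mol against the start, which counts as level.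

Which molecule has to climb further? Molecule B has the higher barrier, 17.7 kcal/mol above that of molecule A. That comparison is read with the whole of both drawings in view. These molecules differ in more than the groups next to the axis. A last caution concerns the route itself. A single saddle point was found for each molecule, and others may exist.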